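What has to be made here? In `Br[C:4]([CH:7]=[CH2:9])=[CH2:1].O=C[C:5](F)=[CH2:6]>>O=C[C@@:5]1(F)[CH2:1][C:4](Br)=[CH:7][CH2:9][CH2:6]1` the new bonds are C9-C6 and C1-C5. C9-C7 drops to a single bond, C4-C1 drops to a single bond and C6-C5 drops to a single bond, while C7-C4 rises to a double bond. The bromine stays on C4, and the fluorine and the formyl group stay on C5. A ring of six carbons closes.

The step drawn here, read from left to right, is a Diels-Alder reaction.

What has to be known before any height can be taken seriously? One thing is which structure that height belongs to. The saddle point, where the reacting atoms form a ring of six atoms, is endo and has the formyl group s-cis to the reacting C6-C5 double bond, and it and the minima on both sides were optimised at B3LYP-D3(BJ)/def2-SVP. Every other level is a single point on those structures. The other thing is how far the number differs from level to level, and that stays an open question until each level has been asked.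

The setting, unless another is named: electronic energy, B3LYP-D3(BJ)/def2-SVP, the gas phase, with a barrier measured from the separated molecules.

What does the dispersion term do to this barrier? At B3LYP-D3(BJ)/def2-SVP, in electronic energy, the D3(BJ) dispersion term lowers the barrier, counted from the separated molecules, by 8.8 kcal/mol. What happens on passing to M06-2X/6-31G(d)? From B3LYP-D3(BJ)/def2-SVP to M06-2X/6-31G(d)//B3LYP-D3(BJ)/def2-SVP the barrier, counted from the separated molecules, rises by 3.0 kcal/mol; both barriers are in electronic energy in the gas phase. And on passing to PBE0-D3(BJ)/def2-TZVP? From B3LYP-D3(BJ)/def2-SVP to PBE0-D3(BJ)/def2-TZVP//B3LYP-D3(BJ)/def2-SVP the barrier, counted from the separated molecules, moves by 1.0 kcal/mol: the two values count as about the same; both barriers are in electronic energy in the gas phase.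

With the shifts told, how high is the barrier itself at each level? Keeping the structures of the saddle point and of the minima on both sides as B3LYP-D3(BJ)/def2-SVP gave them, the barrier in electronic energy above the separated molecules in the gas phase is 10.2 kcal/mol at B3LYP-D3(BJ)/def2-SVP, 19.0 kcal/mol at B3LYP/def2-SVP, 13.2 kcal/mol at M06-2X/6-31G(d) and 11.2 kcal/mol at PBE0-D3(BJ)/def2-TZVP.

One question remains: what separates the relaxed molecules of the two sides at each level? For the geometry's own level, the calculation has a -48.5 kcal/mol reaction energy in electronic energy between the separate, relaxed molecules of the two sides at B3LYP-D3(BJ)/def2-SVP in the gas phase. Next stands a -41.8 kcal/mol reaction energy in electronic energy between the separate, relaxed molecules of the two sides at B3LYP/def2-SVP//B3LYP-D3(BJ)/def2-SVP in the gas phase. Then comes a -54.5 kcal/mol reaction energy in electronic energy between the separate, relaxed molecules of the two sides at M06-2X/6-31G(d)//B3LYP-D3(BJ)/def2-SVP in the gas phase. The remaining level gives a -53.0 kcal/mol reaction energy in electronic energy between the separate, relaxed molecules of the two sides at PBE0-D3(BJ)/def2-TZVP//B3LYP-D3(BJ)/def2-SVP in the gas phase.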